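Drawn with labels on the reacting atoms, `O[CH:4]=[CH2:8].N[CH2:5][CH:12]=O>>N[CH2:5][CH:4](O)[CH2:8][CH:12]=O` is the first reaction and `[H]/[N:9]=[CH:14]/[CH:1](C)[C:11](N)=O.C[OH:7]>>C[O:7][CH:1](C)[CH:14]([NH2:9])[C:11](N)=O` the second reaction. How do the barriers of the enol's insertion into the amino aldehyde and of the methanol addition to the imine amide stand against each other, in electronic energy and in free energy?

The first reaction joins an enol to an amino aldehyde. The enol `O[CH:4]=[CH2:8]` carries a hydroxyl group on C4, and C8 is the methylene end of its double bond. The amino aldehyde `N[CH2:5][CH:12]=O` is a chain of two carbons: C5 bears the amino group, C12 is the aldehyde carbon, and a single bond links them. Its hydrogens sit on the amino nitrogen, on C5 and on C12; those of the enol sit on the hydroxyl oxygen, on C4 and on C8. The C5-C12 bond breaks. C4-C5 forms and C8-C12 forms, and C4-C8 drops to a single bond. Two bonds form and one breaks, all of them between carbon atoms. At the transition state the reacting atoms C4, C5, C8 and C12 form a ring of four atoms. The product `N[CH2:5][CH:4](O)[CH2:8][CH:12]=O` has the enol's carbons between C5 and C12, which were neighbours at the start: a chain of two carbons has turned into a chain of four carbons, with the amino group at one end, the aldehyde group at the other and the hydroxyl group on C4. Every hydrogen stays on the atom that held it in the drawing.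

The second reaction starts from an imine that also bears an amide group. In `[H]/[N:9]=[CH:14]/[CH:1](C)[C:11](N)=O`, N9 is doubly bonded to C14 and carries one hydrogen; C14 is joined to C1, and C1 bears a methyl group and the amide carbon C11. Methanol, `C[OH:7]`, brings O7 with its hydrogen H7 and its methyl group. The C1-C11 bond breaks and O7-H7 breaks. C14-C11 forms, C1-O7 forms and N9-H7 forms, and C14-N9 drops to a single bond. Three bonds form and two break, and one of each kind ends at a hydrogen atom. At the transition state the reacting atoms C1, C11, C14, N9, O7 and H7 form a ring of six atoms. In the product `C[O:7][CH:1](C)[CH:14]([NH2:9])[C:11](N)=O` the amide group stands on C14, the methoxy group made from methanol stands on C1 beside the methyl group, and N9 is an amino nitrogen carrying the former H7 and its original hydrogen.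

Both reactions break one carbon-carbon bond, and each of the two atoms it joined ends with a new partner. In both, a double bond ends as a single bond: carbon-carbon in the enol, carbon-nitrogen in the imine. In both, a carbonyl group passes through unchanged as drawn, the aldehyde group in the first reaction and the amide group in the second. The new bonds differ in kind: carbon-carbon alone in the first reaction; carbon-carbon, carbon-oxygen and nitrogen-hydrogen in the second. A hydrogen travels from oxygen to nitrogen in the second reaction, and the hydroxyl hydrogen of the enol stays where it is in the first. Read across both drawings, one or more of the bonds that form or break in the second reaction end at a hydrogen atom, in the first reaction none does; both start from two molecules and end as one; the two are paired because their electronic barriers lie within 5.0 kcal/mol, their heavy atoms within three, they share no molecule and are not of one class.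

The level is ωB97M-V/def2-TZVP on geometries from B3LYP-D3(BJ)/def2-SVP in the gas phase throughout; each barrier is counted from the separated molecules. Zero-point and thermal terms come from a frequency calculation at B3LYP-D3(BJ)/def2-SVP, at 298.15 K. For the first reaction, in kcal/mol: 58.3 in electronic energy, 59.9 with zero-point energy, 58.8 as an enthalpy, 71.9 as a free energy (harmonic, 1 atm), 70.5 as a free energy (low modes after Grimme, 1 M). The second reaction's barrier in kcal/mol: electronic energy 62.6; with zero-point energy 61.4; enthalpy 60.8; free energy (harmonic, 1 atm) 73.1; free energy (low modes after Grimme, 1 M) 71.1. From 1 atm to 1 M both free-energy barriers fall by 1.9 kcal/mol at 298.15 K (RT ln 24.46): in each reaction two molecules become one saddle point. Apart from the standard state, the last step moves the first reaction's barrier by +0.5 and the second's by -0.1 kcal/mol: the low modes' treatment after Grimme.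

The second reaction's barrier is the higher by 4.3 kcal/mol in electronic energy; in free energy (low modes after Grimme, 1 M) no more than 1.0 kcal/mol lies between the two. Zero-point energy gives +2.8, the step to enthalpy -0.5, the step to free energy +0.8 and the last step +0.6 kcal/mol to the first reaction's barrier less the second's: in sum +3.7 kcal/mol, from -4.3 kcal/mol in electronic energy to -0.6 kcal/mol in free energy (low modes after Grimme, 1 M); a plus raises the first reaction's barrier against the second's. No other step moves the gap as far as zero-point energy does; in 57 of every 100 pairs of this kind (a hydrogen at the changing bonds in one reaction alone; both from two molecules to one) chosen as this one is, computed alike, in which one step leads at all, the same step leads. Zero-point energy shifts the second reaction's barrier by -1.2 and the first reaction's by +1.6 kcal/mol; the lower of the two steps is the second reaction's.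

O7-H7, which breaks, sits in the hydroxyl group of methanol, on the reactant side of the second reaction as drawn. As drawn, the first reaction starts with nine bonds to hydrogen, the second with twelve. The first reaction has nine modes above 2,500 cm-1 in the two separate molecules and nine at the saddle point; the second has twelve and eleven; in both the first count equals the number of bonds to hydrogen atoms; the second reaction has one such mode fewer at its saddle point and one bond to hydrogen that breaks, O7-H7; the first reaction has none fewer and none that breaks. The first reaction's zero-point step has -0.4 from the modes above 2,500 cm-1 and +2.0 kcal/mol from all other modes together, the second's -5.6 and +4.4 kcal/mol: the part of the modes above 2,500 cm-1 is the lower in the second reaction. The zero-point step is the lower where a hydrogen is among the atoms whose bonds form or break, as in 67 of 100 pairs of this kind; here every pair of the kind is counted, whichever step leads, and only the two zero-point steps are compared. Stretches of bonds to hydrogen make up the modes above 2,500 cm-1; the second reaction's saddle point has one such stretch fewer than the two separate molecules, that of the bond to hydrogen that breaks, and that stretch's zero-point energy comes off the barrier; all other modes together close again 2.4 kcal/mol of the gap of 5.2 kcal/mol that the modes above 2,500 cm-1 put between the two zero-point steps.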